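At the saddle point a ring of reacting atoms carries the bond changes of this step: `C[C:4](C[C:3](=O)[NH2:2])=[O:7]>>C[C:4]1([NH2:2])C[C:3](=O)[O:7]1`. The steps of one class all share one pattern of changing bonds between the same elements; in this step a carbon-nitrogen bond forms, a carbon-oxygen bond forms, a carbon-nitrogen bond breaks and a carbon-oxygen double bond becomes a single bond; the members are steps that start from one molecule, taken from two public data sets and computed anew. Of a structure only the changing bonds, and which of them have an atom in common, decide on membership; 9 non-hydrogen atoms is the largest member's size.

Which atoms make up that ring? At the saddle point N2, C3, O7 and C4 form a ring of four atoms, with N2 linked to C3, C3 to O7, O7 to C4 and C4 to N2.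

What is the reactant? It is an open chain of four carbons that holds a ketone and a primary amide. C4 is the ketone carbon, double-bonded to O7 and bearing a methyl group. C3 is the amide carbon, bearing its carbonyl oxygen and the amino nitrogen N2. A methylene group links C4 to C3.

Which bonds change between these atoms? C4-N2 forms and C3-O7 forms. C3-N2 breaks, and C4-O7 drops to a single bond. The nitrogen has moved from C3 to C4, and the oxygen now bridges both carbons.

What is new in the product? It is a lactone whose four-membered ring consists of C3, O7, C4 and the methylene carbon. C4 now bears the amino group as well as the methyl group, and C3 bears the ring oxygen O7 beside its carbonyl oxygen.

In this class one molecule passes through the saddle point; level, geometries and harmonic frequencies: B3LYP-D3(BJ)/def2-SVP, gas phase; both barriers count from the minimum at the reactant end of the path. At absolute zero the vibrations still hold energy, the zero-point energy; its change up to the saddle point corrects the electronic barrier. This step's barrier goes from 71.9 kcal/mol in electronic energy to 71.0 kcal/mol with zero-point energy: by -0.9 kcal/mol. -1.8 kcal/mol is the median correction over 104 of the class's steps, and -3.2 kcal/mol to -0.8 kcal/mol holds four in five of them; the step told here lies inside that range. To estimate a further step of this class, take 1.8 kcal/mol off its electronic barrier and expect to be within 1.4 kcal/mol, as for at least four in five counted steps. Here: 70.1 kcal/mol with the median correction, 71.0 kcal/mol by the calculation: 0.9 kcal/mol apart, inside the margin.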